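Bonds to make and break in `C[C:4]#[C:7]C.C1COC([S:2][OH:8])O1>>C/[CH:4]=[C:7](\C)[S@:2](C1OCCO1)=[O:8]`: C4-H8 and C7-S2 form, O8-H8 breaks. As drawn, from left to right, this step is a syn addition of a sulfenic acid to an alkyne over five centres, giving the vinyl sulfoxide. The alkyne is `C[C:4]#[C:7]C`: C4 and C7 are the two carbons of the triple bond, and each bears one methyl group. The sulfenic acid is `C1COC([S:2][OH:8])O1`. Its sulfur S2 carries the hydroxyl group, O8 with H8, and also the ring carbon of a dioxolane, a five-membered ring with two oxygens, both bonded to that carbon. The product `C/[CH:4]=[C:7](\C)[S@@:2](=[O:8])C1OCCO1` has C4-C7 as a double bond, with C4 bearing the former H8 and a methyl group and C7 bearing S2 and a methyl group, H8 and S2 on the same side of it. S2 now bears C7, the ring carbon and O8, drawn doubly bound, and it is a stereocentre as drawn. On geometries from B3LYP-D3(BJ)/def2-SVP throughout: electronic energies in the gas phase, with barriers from the separated molecules. The barrier of this step: 19.4 kcal/mol at M06-2X/def2-TZVP; 18.0 kcal/mol at ωB97M-V/def2-TZVP; the move, -1.4 kcal/mol. Computed alike, 338 steps of its class show a median move of -0.6 kcal/mol; eight of ten of those steps lie between -1.1 kcal/mol and -0.3 kcal/mol: this step lies under the lower end of that span. Take the barrier at M06-2X/def2-TZVP of a next step computed alike and add the median of its class; the barrier at ωB97M-V/def2-TZVP should lie within 0.5 kcal/mol of that: among the steps counted the allowance covered eight of ten or more. The bare distance between this step's two barriers is 1.4 kcal/mol; the median puts the sum at 18.8 kcal/mol, a distance of 0.8 kcal/mol: outside the allowance. The 338 steps counted include this step.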